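For the step `Clc1ccccc1C[S@@H+:7][SiH2-:3]>>Clc1ccccc1C[S:7][SiH3:3]`, which bonds change, how high is its barrier in two kinds of calculation, and what does that say for a next step of its class?

Si3-H7 has to be made and S7-H7 has to be broken. As drawn, from left to right, this step is a shift of a hydrogen from sulfur to silicon in the Lewis adduct of a silylene with a single thiol molecule, the second half of the insertion into the S-H bond, computed in the gas phase. The reactant is neutral overall but carries two formal charges on neighbouring atoms: S7 is drawn with a positive charge and Si3 with a negative one. S7 has three bonds, to H7, to Si3 and to the methylene carbon of an ortho-chlorobenzyl group. Si3 also has three bonds, to S7 and to two hydrogens. H7 and Si3 are both attached to S7, and the new bond joins two atoms that share this neighbour. The benzene ring bears its chlorine on the carbon next to the one that holds the methylene group. In the product, Si3 bears three hydrogens, the former H7 among them, S7 has two bonds, to Si3 and the methylene carbon, and both formal charges are gone.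

Geometries from B3LYP-D3(BJ)/def2-SVP; on them electronic energies in the gas phase, barriers from the reactant at its lowest located minimum. The barrier of this step: 17.3 kcal/mol at B3LYP-D3(BJ)/def2-SVP; 18.9 kcal/mol at B3LYP-D3(BJ)/def2-TZVP; the move, +1.6 kcal/mol. The moves of 141 steps computed alike in its class have the median +1.1 kcal/mol; eight of ten of those steps lie between +0.3 kcal/mol and +1.5 kcal/mol: this step lies over the upper end of that span. For a next step of this class computed alike, add the class's median to its barrier at B3LYP-D3(BJ)/def2-SVP and allow 0.8 kcal/mol either way for the barrier at B3LYP-D3(BJ)/def2-TZVP: eight of ten or more of the steps counted came within the allowance. If nothing is added, this step's barrier at B3LYP-D3(BJ)/def2-SVP is 1.6 kcal/mol off the one at B3LYP-D3(BJ)/def2-TZVP; adding the median gives 18.4 kcal/mol and leaves 0.5 kcal/mol: within the allowance; the allowance is the greater distance from the median to an end of the span, so a step past the end nearer the median may still lie within it. This step is itself among the 141 steps counted.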